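In `COC(=O)C[N:7]=[N+:5]=[N-:8].CNC(=O)[CH:3]=[CH2:9]>>CNC(=O)[C@H:3]1[N:7](CC(=O)OC)[N:5]=[N:8][CH2:9]1` two new bonds have to be made, N7-C3 and N8-C9. Each end of the azide takes one carbon of the double bond: N7 bonds to C3, which carries the amide group, and N8 bonds to C9, a methylene end. N7 keeps the methylene of the ester group. Nothing is drawn as breaking outright: C3-C9 drops to a single bond and N7-N5 drops to a single bond. The atoms C3, N7, N5, N8 and C9 close into a ring of five. The step drawn here, read from left to right, is a 1,3-dipolar cycloaddition of an azide to an alkene.

How high is the saddle point of this step? From which starting point is its height counted, and how does the number move when the method or the medium changes? Unless something else is named, an energy here is an electronic energy at ωB97M-V/def2-TZVP on geometries from B3LYP-D3(BJ)/def2-SVP in the gas phase and a barrier is counted from the separated molecules. The step has a 14.2 kcal/mol barrier in electronic energy above the separated molecules at ωB97M-V/def2-TZVP//B3LYP-D3(BJ)/def2-SVP in the gas phase.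

A second starting point lies at the reactant end of the path, where the two partners sit in a complex, a minimum of its own. The same saddle point carries a 22.5 kcal/mol barrier in electronic energy above the complex of the two partners at ωB97M-V/def2-TZVP//B3LYP-D3(BJ)/def2-SVP in the gas phase. How far apart do the two starting points lie at the level of the geometries? Counted from the complex of the two partners the barrier in electronic energy at B3LYP-D3(BJ)/def2-SVP in the gas phase is 12.1 kcal/mol higher than counted from the separated molecules. One caution: in a basis of this size each partner borrows the other's basis functions once the two are close, which lowers the complex and the transition state by a few kcal/mol against the separated molecules (basis-set superposition).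

Next the structures stay fixed and the method changes. Level after level on the same structures (the saddle point and the minima on both sides, from B3LYP-D3(BJ)/def2-SVP), the barrier in electronic energy above the separated molecules in the gas phase reads 6.0 kcal/mol at B3LYP-D3(BJ)/def2-SVP, 5.3 kcal/mol at B3LYP-D3(BJ)/6-31G(d), 12.4 kcal/mol at B3LYP-D3(BJ)/def2-TZVP, 10.9 kcal/mol at ωB97X-D/def2-SVP and 14.2 kcal/mol at ωB97M-V/def2-TZVP. Two of the entries keep the functional and exchange the basis set. In the first case, set against B3LYP-D3(BJ)/def2-SVP, B3LYP-D3(BJ)/6-31G(d)//B3LYP-D3(BJ)/def2-SVP moves the barrier, counted from the separated molecules, by 0.7 kcal/mol: the two values count as about the same; both barriers are in electronic energy in the gas phase. In the second, set against B3LYP-D3(BJ)/def2-SVP, B3LYP-D3(BJ)/def2-TZVP//B3LYP-D3(BJ)/def2-SVP raises the barrier, counted from the separated molecules, by 6.4 kcal/mol; both barriers are in electronic energy in the gas phase. The remaining comparison keeps the basis set and exchanges the functional: set against B3LYP-D3(BJ)/def2-SVP, ωB97X-D/def2-SVP//B3LYP-D3(BJ)/def2-SVP raises the barrier, counted from the separated molecules, by 4.9 kcal/mol; both barriers are in electronic energy in the gas phase.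

Last comes the medium, with two continuum treatments of one solvent: at B3LYP-D3(BJ)/def2-SVP, in electronic energy, a conductor-like polarizable continuum model of acetonitrile in place of the gas phase raises the barrier, counted from the separated molecules, by 3.5 kcal/mol, and at B3LYP-D3(BJ)/def2-SVP, in electronic energy, the SMD (solvation model based on density) continuum model of acetonitrile in place of the gas phase raises the barrier, counted from the separated molecules, by 2.1 kcal/mol. A second solvent receives the same two treatments: at B3LYP-D3(BJ)/def2-SVP, in electronic energy, a conductor-like polarizable continuum model of toluene in place of the gas phase raises the barrier, counted from the separated molecules, by 2.0 kcal/mol, and at B3LYP-D3(BJ)/def2-SVP, in electronic energy, the SMD (solvation model based on density) continuum model of toluene in place of the gas phase moves the barrier, counted from the separated molecules, by 0.9 kcal/mol: the two values count as about the same.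

Where does the step lead? It ends at `CNC(=O)[C@@H]1CN=NN1CC(=O)OC`. The path shows a reaction energy that comes to -18.1 kcal/mol in electronic energy between the minima at the two ends of the path at B3LYP-D3(BJ)/def2-SVP in the gas phase. It also shows a reaction energy that comes to -22.2 kcal/mol in electronic energy between the minima at the two ends of the path at ωB97M-V/def2-TZVP//B3LYP-D3(BJ)/def2-SVP in the gas phase.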